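On seeing the two structures, the forecaster thought of a cycloaddition between a ring-bound pair of conjugated double bonds and a triple bond flanked by two cyano groups. The molecules need names before anything else is asked: partner A is `Cl[C:8]1=[CH:3]CC[CH:6]=[CH:9]1`, which bears C3, C6, C8 and C9, and partner B is `N#C[C:5]#[C:2]C#N`, which bears C2 and C5. As drawn, `Cl[C:8]1=[CH:3]CC[CH:6]=[CH:9]1.N#C[C:5]#[C:2]C#N>>N#C[C:5]1=[C:2](C#N)[C@@H:6]2CC[C@H:3]1[C:8](Cl)=[CH:9]2` joins the two molecules through C3-C5 and C6-C2, both new bonds, and the chlorine stands on C8, the neighbour of C3.

What would set the height of the barrier? The forecaster reasoned that the six-membered ring keeps the two double bonds in the arrangement needed for the addition, so that no price should be paid for turning into it. It thought that the two cyano groups would make the triple bond a willing partner. Against this, the forecaster argued that a triple bond should be a poorer partner than a double bond of like activation, since its carbons would have to bend further. The chlorine was thought to pull and push at once, and its net effect on the rate was expected to be small. From this balance the forecaster concluded that the barrier should be of middling height.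

What would make the two new bonds differ in length? The forecaster reasoned that the triple bond bears the same group at both ends, so that any difference should come from the chlorine-bearing molecule. It judged that C3 would be the richer in electrons and the more encumbered end, and it expected C3-C5 to be the longer of the two new bonds at the saddle point.

Where on the way would the saddle point lie? The forecaster pictured new bonds still long and double bonds only partly disturbed, and it concluded that the position should be called central.

Now to what has to be known, one item at a time. Is the stationary point a true saddle point? The optimised structure has a single imaginary frequency of 376i cm-1. How long is the bond next to the chlorine-bearing carbon? In the calculation there is a C3-C5 distance of 2.24 Å at the transition state. On this distance, the forecast of 2.28 Å for C3-C5 is 0.04 Å longer than the calculated value and counts as a hit. What of the other new bond? The same geometry shows a C6-C2 distance of 2.39 Å. The forecast of 2.18 Å for C6-C2 is 0.21 Å shorter than the calculated value. The expectation that C3-C5 would be the longer new bond does not hold: it is the shorter.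

A length alone does not tell how much bonding there is, and a convention is needed for that: charges are IAO charges and bond orders are Wiberg bond orders in the IAO basis, at B3LYP-D3(BJ)/def2-SVP. By this measure the saddle point carries a bond order of 0.29 for C3-C5 at the transition state and a bond order of 0.23 for C6-C2. The triple bond is the next to ask about, and it has a bond order of 2.20 for C5-C2. Averaged over both new bonds, the two forming bonds have made 27% of their change in bond order on average. As to the place of the saddle point on the way, the blind forecast that the transition state would be central does not hold: the saddle point is early.

Does charge pass between the molecules? The population analysis says that partner A has given up 0.27 e of charge at the transition state. Which orbitals lie close enough to carry it? Here the gap from the HOMO of partner A to the LUMO of partner B at B3LYP-D3(BJ)/def2-SVP, 2.7 eV, is smaller than the gap from the HOMO of partner B to the LUMO of partner A at B3LYP-D3(BJ)/def2-SVP, 8.0 eV.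

What remains is the height, and an energy needs its convention stated: energies are given in electronic energy at ωB97M-V/def2-TZVP//B3LYP-D3(BJ)/def2-SVP in the gas phase, unless something else is named, and a barrier is counted from the separated molecules. What does reaching the saddle-point shapes cost, and what comes back? At the level of the geometry, the 15.5 kcal/mol of electronic energy to distort partner A, the 14.2 kcal/mol of electronic energy to distort partner B and the electronic interaction energy of -20.2 kcal/mol between them add up to the barrier of 9.5 kcal/mol in electronic energy above the separated molecules at B3LYP-D3(BJ)/def2-SVP in the gas phase. How much energy is set free over the whole step? The computed answer is a reaction energy of -59.6 kcal/mol in electronic energy between the separate, relaxed molecules of the two sides at ωB97M-V/def2-TZVP//B3LYP-D3(BJ)/def2-SVP in the gas phase. With the energy refined on the same geometry, the climb comes out as a barrier in electronic energy above the separated molecules at ωB97M-V/def2-TZVP//B3LYP-D3(BJ)/def2-SVP in the gas phase that comes to 14.8 kcal/mol. Against that figure, the blind forecast of 17.0 kcal/mol for the barrier in electronic energy above the separated molecules at ωB97M-V/def2-TZVP//B3LYP-D3(BJ)/def2-SVP in the gas phase lies 2.2 kcal/mol over the calculated value.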